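Student: For `[CH:2]#[N+:1][NH-:3].C[C:9]#[C:8]c1cccc(C#N)c1>>C[c:9]1[cH:2][n:1][nH:3][c:8]1-c1cccc(C#N)c1`, how high is the barrier, and what does the transition state look like?

Tutor: The forecaster reasoned that C2 should be the nucleophilic end of the first molecule and that C9 should be the more electrophilic alkyne carbon. Before following that thought, let us read the drawing with care.

As drawn, from left to right, this step is a 1,3-dipolar cycloaddition of a nitrile imine to an alkyne.

Partner A is `[CH:2]#[N+:1][NH-:3]`, which bears N1, C2 and N3, and partner B is `C[C:9]#[C:8]c1cccc(C#N)c1`, which bears C8 and C9. In partner A, C2 carries one hydrogen and is triply bonded to N1, which bears a formal positive charge. N3 sits on N1, with one hydrogen and a formal negative charge. In partner B, the triple bond runs between C8 and C9. C9 carries a methyl group, and C8 carries a benzene ring with a cyano group in the meta position. C2-C9 forms and N3-C8 forms, so a ring of five atoms closes. In the product, C9 keeps its methyl group, C8 keeps its ring, and N3 keeps its hydrogen.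

Now back to the forecast. The forecaster reasoned that C8 would carry a developing negative charge, stabilised by the cyanophenyl ring. From this electronic bias the forecaster expected C2-C9 to be the shorter forming bond at the transition state, with N3-C8 somewhat longer. For the barrier, the forecaster argued that a stiff triple bond should be costly to distort. A substituent on each alkyne carbon should add a further cost. The cyano-bearing ring should lower the empty orbital of partner B and should pay some of that cost back. The forecaster judged the barrier from these opposing effects. Finally, the forecaster reasoned that a strongly exothermic step should have an early transition state, with both forming bonds still long.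

Now let us turn to the calculation, taking the geometry before the energies. The saddle point has a single imaginary frequency of 396i cm-1, and the path runs in one stage. One forming bond appears there as a C2-C9 distance of 2.29 Å at the transition state. The forecast of 2.25 Å for C2-C9 is 0.04 Å shorter than the calculated value and counts as a hit. Its partner in the ring closure appears as an N3-C8 distance of 2.47 Å. The forecast of 2.55 Å for N3-C8 is 0.08 Å longer than the calculated value and counts as a hit. For scale, the ring at the other end of the step has a C2-C9 distance of 1.42 Å at the product end of the path and an N3-C8 distance of 1.37 Å.

Distances are one measure of how the bonds stand, and bond orders are another. The bond orders are of Wiberg's kind, in the IAO basis and the charges are IAO charges, at B3LYP-D3(BJ)/def2-SVP. The saddle point has C2-C9 with a bond order of 0.24 at the transition state and N3-C8 with a bond order of 0.17. Inside the partners, the same structure has N1-N3 with a bond order of 1.51, C2-N1 with a bond order of 2.13 and C9-C8 with a bond order of 2.50. Put as progress, C2-C9 stands at 18% of its change in bond order, and N3-C8 stands at 14% of its change in bond order. On average the two forming bonds stand at 16% of their change in bond order, and the blind forecast that the transition state would be early holds: this is an early transition state.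

Next come the energies, so we need their convention: the level is PBE0-D3(BJ)/def2-TZVP//B3LYP-D3(BJ)/def2-SVP in the gas phase, the energies are given in electronic energy and a barrier is counted from the separated molecules, unless something else is named. Start with the frontier orbitals of the two partners. The gap from the HOMO of partner B to the LUMO of partner A at B3LYP-D3(BJ)/def2-SVP, 6.1 eV, is larger than the gap from the HOMO of partner A to the LUMO of partner B at B3LYP-D3(BJ)/def2-SVP, 4.8 eV. The charge moves accordingly: partner A has given up 0.06 e of charge at the transition state, and partner B has taken up 0.06 e of charge at the transition state.

Now look at what it takes to reach the saddle point. The electronic distortion energy of partner B at B3LYP-D3(BJ)/def2-SVP in the gas phase, 8.2 kcal/mol, is smaller than that of partner A, 10.3 kcal/mol. On the other side of the ledger stands an electronic interaction energy of -11.1 kcal/mol between the two distorted partners at the transition state at B3LYP-D3(BJ)/def2-SVP in the gas phase. For the step as a whole, the calculation has a -109.8 kcal/mol reaction energy at PBE0-D3(BJ)/def2-TZVP//B3LYP-D3(BJ)/def2-SVP in the gas phase, in electronic energy, between the separate, relaxed molecules of the two sides.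

That leaves your question about the height of the climb. The geometry's own functional and basis give a 7.3 kcal/mol barrier at B3LYP-D3(BJ)/def2-SVP in the gas phase, in electronic energy, above the separated molecules. The reference figure for this step is an 8.7 kcal/mol barrier at PBE0-D3(BJ)/def2-TZVP//B3LYP-D3(BJ)/def2-SVP in the gas phase, in electronic energy, above the separated molecules. The blind forecast of 13.0 kcal/mol for the barrier in electronic energy above the separated molecules at PBE0-D3(BJ)/def2-TZVP//B3LYP-D3(BJ)/def2-SVP in the gas phase lies 4.3 kcal/mol over the calculated value. This step's reaction energy is better taken from ωB97M-V/def2-TZVP, which on the same geometries gives -107.5 kcal/mol.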